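The step is drawn as `COC[C:4]#[N+:5][CH-:9]/[C:7](C(F)(F)F)=[N:3]/C>>COC[c:4]1[n:3](C)[c:7](C(F)(F)F)[cH:9][n:5]1`. As drawn, from left to right, this step is a ring closure of a C-imidoyl nitrile ylide to an imidazole. In the reactant, C4 carries a methoxymethyl group and is triply bonded to N5, which bears the formal positive charge. N5 is bonded to C9, a carbon with one hydrogen and the formal negative charge. C9 is bonded to C7, which carries the trifluoromethyl group and is doubly bonded to N3, and N3 carries a methyl group. The two ends of this open chain, C4 and N3, are the atoms that join. C4-N3 forms and closes a five-membered ring of C4, N3, C7, C9 and N5. In the drawn product, C7-N3 drops to a single bond, C9-C7 rises to a double bond, and C4-N5 is a double bond where the reactant has a triple bond. The formal charges are gone: N3 is now a ring nitrogen bearing its methyl group, and N5 a ring nitrogen with no substituent. Barriers from the reactant at its lowest located minimum, in electronic energy, in the gas phase, on geometries optimised at B3LYP-D3(BJ)/def2-SVP. The barrier of this step: 2.7 kcal/mol at M06-2X/def2-TZVP; 1.2 kcal/mol at ωB97M-V/def2-TZVP; the move, -1.5 kcal/mol. In its class, 77 steps computed alike, the same change comes to -1.3 kcal/mol in the median and to between -1.8 kcal/mol and +0.8 kcal/mol in eight of ten: this step lies inside that span. The steps scatter around the class's median move, -1.3 kcal/mol, by more than its size, so mind the allowance first; take what M06-2X/def2-TZVP gives for the barrier of a next step computed alike, add the class's median, and the result estimates the ωB97M-V/def2-TZVP barrier within an allowance of 2.1 kcal/mol: eight of ten or more of the counted steps lay inside. Taken as it is, this step's barrier at M06-2X/def2-TZVP misses the one at ωB97M-V/def2-TZVP by 1.5 kcal/mol; counting the median in, the sum is 1.4 kcal/mol, the distance 0.2 kcal/mol: within the allowance. This step is itself among the 77 steps counted.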